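`Cc1ccc(-[c:6]2[n:9][n:1][n:8](C)[n:7]2)o1`

The substrate is a five-membered ring of one carbon and four nitrogens, and its groups can be read off directly: C6 carries a methylfuryl group, N8 carries a methyl group, N7 lies between those two atoms, and N9 and N1 carry no substituent. The reaction as drawn is `Cc1ccc(-[c:6]2[n:9][n:1][n:8](C)[n:7]2)o1>>Cc1ccc([C:6]#[N+:7][N-:8]C)o1.[N:9]#[N:1]`. The step drawn here, read from left to right, is a loss of dinitrogen from a 2,5-disubstituted tetrazole to a nitrile imine. Two ring bonds break, C6-N9 and N8-N1, so N9 and N1 leave as dinitrogen, and C6, N7 and N8 stay joined with their substituents.

The forecaster reasoned that the cost would lie in breaking these two ring bonds, and it argued that the triple bonds developing between N9 and N1 and between C6 and N7 would repay part of that cost. It expected the methylfuryl group on C6 to conjugate with the developing fragment and to lower the barrier slightly. The forecaster judged N8-N1 the weaker of the two ring bonds. It reasoned that this bond would stretch first and that C6-N9 would cleave once it had loosened. Both bonds would have to give way before the triple bonds could pay back, so the transition state should lie toward the product side. The path should also run in one stage, with no hidden intermediate plateau.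

Barriers are counted from the minimum at the reactant end of the path; unless something else is named they are given in electronic energy, in the gas phase, at B3LYP-D3(BJ)/def2-SVP. By bond order is meant the Wiberg bond order in the IAO basis, by charge the IAO charge.

For C6-N9 and N8-N1, the two breaking bonds, the calculation finds that at 49% of the stretch of the path in which the bonds change the electronic energy at B3LYP-D3(BJ)/def2-SVP in the gas phase is 43.1 kcal/mol above the minimum at the reactant end of the path, with C6-N9 at 1.76 Å (bond order 0.60), N8-N1 at 2.06 Å (0.41).

Where does the transition state lie? The transition state comes at 52% of the stretch of the path in which the bonds change. The blind forecast that the transition state would be late holds: the two breaking bonds have made 66% of their change in bond order at the transition state, on average: by that measure (under 40% early, over 60% late) it is late; where it lies on the way, in per cent of the stretch, is another measure.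

The climb to the transition state comes out as a barrier of 50.9 kcal/mol in electronic energy above the minimum at the reactant end of the path at ωB97M-V/def2-TZVP//B3LYP-D3(BJ)/def2-SVP in the gas phase. Beside it stands a barrier of 43.3 kcal/mol in electronic energy above the minimum at the reactant end of the path at B3LYP-D3(BJ)/def2-SVP in the gas phase. The blind forecast of 40.0 kcal/mol for the barrier in electronic energy above the minimum at the reactant end of the path at B3LYP-D3(BJ)/def2-SVP in the gas phase lies 3.3 kcal/mol under the calculated value.

Turning to the sequence: the blind forecast that N8-N1 would change before C6-N9 along the path has the numbers leaning in its favour: they put N8-N1 ahead, though not by enough on every measure for a firm call. On the shape of the profile, the forecast that the path would run in one stage holds: along the path the bonds change in one stage.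

Beyond the saddle the bonds to read are again C6-N9 and N8-N1, and at 75% of the stretch of the path in which the bonds change the electronic energy at B3LYP-D3(BJ)/def2-SVP in the gas phase is 37.0 kcal/mol above the minimum at the reactant end of the path, with C6-N9 at 2.14 Å (bond order 0.20), N8-N1 at 2.30 Å (0.17). At 75% of that stretch the path is not yet at its end: the energy there lies 15.8 kcal/mol above the minimum at the product end of the path. The calculation gives a 21.2 kcal/mol reaction energy in electronic energy between the minima at the two ends of the path at B3LYP-D3(BJ)/def2-SVP in the gas phase.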